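Start where the forecaster started, with nothing but the drawing in front of you: `CC(C)(C)[NH:2][CH3:3].[O:9]=[CH2:6]>>CC(C)(C)[NH:2][CH2:6][O:9][CH3:3]`. The forecaster thought that this would be one concerted four-centre rearrangement, with N2 adding to C6 while C3 would leave N2 for O9.

Now read the two sides for yourself. Partner A is `[CH2:6]=[O:9]`, which bears C6 and O9, and partner B is `[CH3:3][NH:2]C(C)(C)C`, which bears N2 and C3. C6-N2 forms, C3-O9 forms, C3-N2 breaks, and C6-O9 drops to a single bond. Two bonds form and one breaks.

What would such a shift cost? The forecaster pictured a four-membered ring of N2, C6, O9 and C3, with C3 caught between the nitrogen it would be leaving and the oxygen it would be joining. It reasoned that a methyl group crossing between two atoms in so small a ring would have to invert, with both partial bonds badly bent, but it was mistaken about the need to invert: such a ring favours front-side transfer, which normally means retention. The forecaster thought that the lone pair on N2 would attack C6 easily, but that this addition could not run on its own. It judged that the methyl transfer would set the height of the barrier.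

And the lengths? The forecaster expected C6-N2, the easy component, to be short already at the saddle point. It expected the breaking C3-N2 bond to lengthen before the new bond to O9 tightened. The forecaster concluded that the saddle point would be late, since the addition would be largely complete by then and the carbonyl bond essentially single.

Now open the calculation. Energies are given in electronic energy at M06-2X/def2-TZVP//B3LYP-D3(BJ)/def2-SVP in the gas phase, unless something else is named, and a barrier is counted from the complex of the two partners. The structure located carries a single imaginary frequency of 580i cm-1, and the path has a single stage. Which bonds move in that mode? Of the stretching of the three forming and breaking bonds in the imaginary mode, C3-O9 makes up 49%, and of the stretching of the three forming and breaking bonds in the imaginary mode, C3-N2 makes up 47%.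

How high is the climb? One figure is a 55.4 kcal/mol barrier in electronic energy above the separated molecules at B3LYP-D3(BJ)/def2-SVP in the gas phase. The other figure is a 65.4 kcal/mol barrier in electronic energy above the complex of the two partners at M06-2X/def2-TZVP//B3LYP-D3(BJ)/def2-SVP in the gas phase, and the blind forecast of 52.0 kcal/mol for the barrier in electronic energy above the complex of the two partners at M06-2X/def2-TZVP//B3LYP-D3(BJ)/def2-SVP in the gas phase lies 13.4 kcal/mol under the calculated value.

How does the cost divide between the partners? The electronic distortion energy of partner A at B3LYP-D3(BJ)/def2-SVP in the gas phase, 29.9 kcal/mol, is smaller than that of partner B, 64.3 kcal/mol. Set against that distortion stands an electronic interaction energy of -38.9 kcal/mol between the two distorted partners at the transition state at B3LYP-D3(BJ)/def2-SVP in the gas phase. And the step as a whole? The calculation gives a reaction energy of -11.0 kcal/mol in electronic energy between the minima at the two ends of the path at M06-2X/def2-TZVP//B3LYP-D3(BJ)/def2-SVP in the gas phase.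

Turn now to the geometry, where you can put a ruler on each bond. The optimised structure has C6-N2 at 1.49 Å at the transition state, and the forecast of 1.62 Å for C6-N2 is 0.13 Å longer than the calculated value and counts as a hit. The breaking bond begins from C3-N2 at 1.45 Å at the reactant end of the path. Stretched, it comes to C3-N2 at 2.07 Å at the transition state, and the forecast of 2.05 Å for C3-N2 is 0.02 Å shorter than the calculated value and counts as a hit. The new bond to the oxygen shows C3-O9 at 2.10 Å, with C3-O9 at 1.41 Å at the product end of the path to compare.

Next, the electrons. For bonding and charge, the bond orders are of Wiberg's kind, in the IAO basis and the charges are IAO charges, at B3LYP-D3(BJ)/def2-SVP. Which way should you read the orbitals? The gap from the HOMO of partner B to the LUMO of partner A at B3LYP-D3(BJ)/def2-SVP, 4.5 eV, is smaller than the gap from the HOMO of partner A to the LUMO of partner B at B3LYP-D3(BJ)/def2-SVP, 8.6 eV. Between the partners, partner B has given up 0.35 e of charge at the transition state, and partner A has taken up 0.35 e of charge at the transition state. On partner A, compare O9 with a charge of -0.39 e at the reactant end of the path with O9 with a charge of -0.60 e at the transition state.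

Where does that leave the bonds themselves? In absolute terms, the bond order of C6-N2 at the transition state, 0.91, is larger than that of C3-O9, 0.42. The old carbonyl link shows C6-O9 with a bond order of 1.16 at the transition state. How far has each bond come? C6-N2 stands at 87% of its change in bond order. C3-N2 stands at 54% of its change in bond order, and C3-O9 stands at 42% of its change in bond order. The three forming and breaking bonds have made 61% of their change in bond order on average. The blind forecast that the transition state would be late holds: the saddle point is late.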